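Which bonds are made and which are lost in the step `C[C:4](=[CH2:7])[C:6](F)=[CH2:5].[CH2:1]=[O:2]>>C[C:4]1=[C:6](F)[CH2:5][CH2:1][O:2][CH2:7]1`, and between which atoms?

The step drawn here, read from left to right, is a hetero-Diels-Alder reaction of a diene with a heterodienophile.

The bonds to be made are C5-C1 and C7-O2. No pair of atoms bonded on the left is separated on the right. C1-O2 is the carbon-oxygen double bond of formaldehyde, and it drops to a single bond. C5-C6 and C4-C7 are the two carbon-carbon double bonds of the diene, and each drops to a single bond. C6-C4, the single bond between them, rises to a double bond.

The left side holds two molecules: the diene `[CH2:7]=[C:4](C)[C:6](=[CH2:5])F`, a chain of four carbons with the methylene ends C5 and C7, and formaldehyde `[CH2:1]=[O:2]`, with its carbon C1 and its oxygen O2. The right side holds one molecule, `C[C:4]1=[C:6](F)[CH2:5][CH2:1][O:2][CH2:7]1`, a six-membered ring with one oxygen atom and one carbon-carbon double bond. C6 carries the fluorine atom and C4 the methyl group, while C5, C7 and C1 each carry two hydrogens.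

The two reaction energies told here are taken between the separate, relaxed molecules of the two sides, as the product side's energy less the reactant side's; the level is B3LYP-D3(BJ)/def2-SVP in the gas phase, for geometries and harmonic frequencies too; the class is one in which two molecules become one. The correction of this step is +6.2 kcal/mol: its reaction energy is -32.6 kcal/mol in electronic energy and -26.4 kcal/mol with zero-point energy. Every vibration keeps some energy even at absolute zero, its zero-point energy; two molecules end as one, so free motion has turned into further vibrations, and the product side holds more zero-point energy. Over all 22,029 computed steps in which two molecules become one, whatever their class, none larger than 28 non-hydrogen atoms, the correction has a median of +4.5 kcal/mol, and four in five lie between +3.4 kcal/mol and +5.6 kcal/mol; without a class to go by, the estimate is the electronic reaction energy plus 4.5 kcal/mol, give or take 1.1 kcal/mol. That count is mostly of cycloadditions, though, and a whole class of any kind can lie outside its margin. For the 648 steps counted in this class alone the correction has a median of +5.0 kcal/mol and spans +3.4 kcal/mol to +5.7 kcal/mol in four cases of five; this step's own correction lies over that range. On a further step of the class the estimate of the reaction energy with zero-point energy is its electronic reaction energy plus 5.0 kcal/mol, give or take 1.6 kcal/mol (how far that range reaches from its median); what the margin covers is the correction's spread, not the error of a reaction energy. Here the rule by the count of molecules yields -28.1 kcal/mol and the calculation -26.4 kcal/mol: a gap of 1.7 kcal/mol, outside that rule's margin of 1.1 kcal/mol. With the class's median instead, -32.6 kcal/mol plus 5.0 kcal/mol makes -27.6 kcal/mol, 1.2 kcal/mol away from the computed -26.4 kcal/mol, inside the class's margin of 1.6 kcal/mol; on this step the class's rule is the closer of the two; since the class's margin is the longer side of the class's range, a step beyond the end nearer the median can still lie inside that margin.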